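Question: which bonds change in the step below, what barrier does the calculation give for it, and what allowance belongs to a next step of its class?

The reaction as drawn is `CO[CH2:2][C@H:1](C)[O:5][C:9](SC)=[S:6]>>CO/[CH:2]=[CH:1]/C.CS[C:9](=[O:5])[SH:6]`. In the reactant `CO[CH2:2][C@H:1](C)[O:5][C:9](=[S:6])SC`, C1 is a stereocentre that bears a methyl group, one hydrogen and the oxygen O5. Its neighbour C2 is a methylene carbon that bears a methoxy group and two hydrogens, and H2 is the one of these that moves. O5 links C1 to the thiocarbonyl carbon C9, which also carries the doubly bonded sulfur S6 and a methylthio group.

The step drawn here, read from left to right, is a Chugaev elimination.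

Two bonds break and one forms. H2-C2 breaks and H2-S6 forms, and H2 passes from carbon to sulfur. C1-O5 breaks, which parts the carbon chain from the group that holds C9. At the saddle point the reacting atoms C1, C2, H2, S6, C9 and O5 form a ring of six atoms. C2-C1 rises to a double bond, which gives `C/[CH:1]=[CH:2]/OC`, with the methoxy group on C2 and the methyl group on C1 drawn trans across the new double bond. O5-C9 rises to a double bond and C9-S6 drops to a single bond, which gives `CS[C:9](=[O:5])[SH:6]`. There C9 bears the carbonyl oxygen O5, the thiol sulfur S6 with the former H2 on it, and the methylthio group that it carried in the reactant.

Barriers from the reactant at its lowest located minimum, in electronic energy, in the gas phase, on geometries optimised at B3LYP-D3(BJ)/def2-SVP. This step's barrier reads 36.7 kcal/mol at B3LYP/def2-SVP and 35.4 kcal/mol at B3LYP-D3(BJ)/def2-SVP, a move by -1.3 kcal/mol. Over 94 steps of the class, computed alike, that change has a median of -0.5 kcal/mol; its middle eight tenths run from -1.6 kcal/mol to +0.8 kcal/mol: this step lies inside that span. A small median move, -0.5 kcal/mol: what counts on a next step of this class computed alike is the allowance, 1.3 kcal/mol around the barrier at B3LYP/def2-SVP with the median added: it held in eight of ten or more of these steps. For this step too the sum came within the allowance: 36.2 kcal/mol, 0.8 kcal/mol from its barrier at B3LYP-D3(BJ)/def2-SVP; without the median added the miss is 1.3 kcal/mol; this step is one of the 94 steps counted.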